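Start with the drawing, class, and read it before you think about any energy: `CC/[CH:2]=[N+:3](/C)[CH2-:6].C/[CH:1]=[CH:4]/C(F)(F)F>>CC[C@H:2]1[N:3](C)[CH2:6][C@H:4](C(F)(F)F)[C@H:1]1C`. What sits where? In the dipole `CC/[CH:2]=[N+:3](/C)[CH2-:6]` you find an ethyl group on C2 and a methyl group on N3, with a formal positive charge on N3. C6 is a methylene end with a formal negative charge. The alkene `C/[CH:1]=[CH:4]/C(F)(F)F` has a methyl group on C1 and a trifluoromethyl group on C4. Now, what is the one change? In the other member the alkene is `CO/[CH:4]=[CH:1]/C`, with a methoxy group on C4 and the same methyl group on C1. The dipole stays as it was. You can see that the varied group stands directly on an atom that gains a bond. Two bonds form, C2-C1 and C6-C4. C1-C4 drops to a single bond, and C2-N3 drops to a single bond too. The product is a five-membered ring of C2, N3, C6, C4 and C1.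

What should the change do to the barrier? The forecaster reasoned that a dipole with no acceptor group on either end would react best with an electron-poor alkene. It expected the oxygen lone pair of the methoxy group to push density into the double bond and make a poorer acceptor. It expected the three fluorines to draw density out of the double bond and make a better acceptor. The forecaster concluded that the trifluoromethyl member would have the lower barrier, and it also guessed the size of the gap.

What follows is electronic energy at ωB97M-V/def2-TZVP on geometries from B3LYP-D3(BJ)/def2-SVP in the gas phase, with each barrier counted from the separated molecules, wherever nothing else is named. As for the order of the two members, the blind forecast that the trifluoromethyl member would have the lower barrier holds: the barrier in electronic energy above the separated molecules at ωB97M-V/def2-TZVP//B3LYP-D3(BJ)/def2-SVP in the gas phase for the methoxy member, 7.4 kcal/mol, is higher than that for the trifluoromethyl member, -1.2 kcal/mol. The blind forecast of 4.0 kcal/mol for the gap by which the trifluoromethyl member would lie below the other, both barriers taken in electronic energy above the separated molecules at ωB97M-V/def2-TZVP//B3LYP-D3(BJ)/def2-SVP in the gas phase, came out 4.6 kcal/mol too small. In the calculation, the barrier in electronic energy above the separated molecules at ωB97M-V/def2-TZVP//B3LYP-D3(BJ)/def2-SVP in the gas phase of the trifluoromethyl member lies 8.6 kcal/mol below that of the methoxy member.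

Now look at each transition state. By bond order is meant the Wiberg bond order in the IAO basis, by charge the IAO charge, at B3LYP-D3(BJ)/def2-SVP. The transition state is early in both members. Which bond do you ask about? The varied group stands on C4. The next bond to look at is C6-C4. For that bond, C6-C4 at the transition state of the methoxy member, 2.44 Å, is shorter than that bond at the transition state of the trifluoromethyl member, 2.60 Å. Then take the bond at the other alkene carbon: C2-C1 at the transition state of the methoxy member, 2.45 Å, is shorter than that bond at the transition state of the trifluoromethyl member, 2.52 Å.

How evenly do the two bonds change inside each member? C2-C1 at the transition state of the methoxy member, 2.45 Å, and C6-C4, 2.44 Å, are about the same, and at the transition state of the methoxy member, C6-C4 and C2-C1 are about equally far along. C6-C4 at the transition state of the trifluoromethyl member, 2.60 Å, is longer than C2-C1, 2.52 Å, and C2-C1 and C6-C4 are about equally far along at the transition state of the trifluoromethyl member.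

What about the charges? Begin at the carbon that bears the varied group: the charge on C4 at the transition state of the trifluoromethyl member, -0.26 e, is more negative than that at the transition state of the methoxy member, 0.02 e. At its alkene neighbour, the charge on C1 at the transition state of the methoxy member, -0.21 e, is more negative than that at the transition state of the trifluoromethyl member, -0.12 e. Turn to the dipole, and you find that the charge on C6 at the transition state of the methoxy member, -0.32 e, is more negative than that at the transition state of the trifluoromethyl member, -0.29 e. At its other reacting end, the charge on C2 at the transition state of the trifluoromethyl member, -0.15 e, is more negative than that at the transition state of the methoxy member, -0.11 e.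

Where does the step end? The reaction energy in electronic energy between the separate, relaxed molecules of the two sides at ωB97M-V/def2-TZVP//B3LYP-D3(BJ)/def2-SVP in the gas phase for the trifluoromethyl member, -73.7 kcal/mol, is lower than that for the methoxy member, -68.4 kcal/mol. Now you can see the two barriers once more, at the geometry level: the barrier in electronic energy above the separated molecules at B3LYP-D3(BJ)/def2-SVP in the gas phase for the methoxy member, 3.0 kcal/mol, is higher than that for the trifluoromethyl member, -5.7 kcal/mol.

And the C6-C4 distance at the transition state, does it go along with the barrier?

In this pair the lower barrier in electronic energy above the separated molecules at ωB97M-V/def2-TZVP//B3LYP-D3(BJ)/def2-SVP in the gas phase goes with the longer C6-C4 distance at the transition state.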